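Which bonds change in the ring of five reacting atoms at the saddle point of `N[C:2](=O)[CH2:1][NH:5][CH3:9]>>[NH+:5](=[CH2:9])[CH2-:1].N[CH:2]=O`? The bonds that change in this step: a carbon-hydrogen bond forms, a carbon-carbon bond breaks, a carbon-hydrogen bond breaks and a carbon-nitrogen single bond becomes a double bond; the members of its class, steps that start from one molecule, drawn from two public data sets and recomputed here, share this pattern. In the steps of one class the same bonds change and the same ones share an atom; the members have at most 10 non-hydrogen atoms.

The reactant is a secondary amine: N5 bears one hydrogen, the methyl carbon C9 and the methylene carbon C1. C1 is also bonded to C2, the carbonyl carbon of a primary amide, which bears the oxygen and an amino group. H9 is one of the three hydrogens on C9. The ring at the saddle point runs C2, C1, N5, C9, H9, and C2-H9 closes it. Two bonds break and one forms. C1-C2 breaks, and with it goes the only link between the amide carbon and the rest of the molecule. C9-H9 breaks, C2-H9 forms, and C9-N5 rises to a double bond. Two molecules result. One is formamide, in which C2 now bears the former H9 where it held C1. The other is an azomethine ylide: N5 bears a hydrogen, a formal positive charge and the new double bond to C9, C9 bears two hydrogens, and C1 bears two hydrogens and a formal negative charge.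

In this class one molecule passes through the saddle point; its barriers here are measured from the minimum at the reactant end of the path, at B3LYP-D3(BJ)/def2-SVP, gas phase, on that level's own geometries and harmonic frequencies. Vibrations keep half a quantum each even at absolute zero: the zero-point energy; its change on the way to the saddle point goes into the barrier. This step's barrier: 67.4 kcal/mol in electronic energy, 63.5 kcal/mol with zero-point energy; the correction is -3.9 kcal/mol. 69 of this class's steps give a median correction of -5.8 kcal/mol; their middle four fifths span -6.5 kcal/mol to -4.4 kcal/mol; the step told here lies over that range. For a further step of the class: its electronic barrier less 5.8 kcal/mol, margin 1.4 kcal/mol: enough in at least four of five counted steps. What the median correction gives here, 61.6 kcal/mol, misses the computed 63.5 kcal/mol by 1.9 kcal/mol: outside the margin.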